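Student: In the rearrangement of `[H]/N=[C:6](/[C:4](N)=O)[C:7](=[O:5])O` to `N=C=C(O)OC(N)=O`, how does the amide carbon get from carbon to oxygen, and what does the trip cost?

Tutor: Look at the ring in which the bonds change. It has four atoms: C4, C6, C7 and O5. With the labels written in, the reaction is `[H]/N=[C:6](\[C:7](O)=[O:5])[C:4](N)=O>>N=[C:6]=[C:7](O)[O:5][C:4](N)=O`. C4 is the carbon of the amide group, and in the reactant it is bonded to C6, the imine carbon. C6 also carries C7, the carbon of the acid group, and O5 is the doubly bonded oxygen on C7. In the product C4 sits on O5.

Now list the changes as drawn. C4-O5 forms. C4-C6 breaks. C7-O5 drops to a single bond, and C7-C6 rises to a double bond. The amide group keeps its own nitrogen and oxygen throughout, and the hydroxyl group stays on C7.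

That leaves several open questions. Where on the path does the transition state lie? Do the bonds change in a single sweep or in separate phases? How high is the barrier, and where does the energy stand at the product end?

Two conventions are needed for what comes next. On energies: unless something else is named, an energy here is an electronic energy at B3LYP-D3(BJ)/def2-SVP in the gas phase, and a barrier is counted from the minimum at the reactant end of the path. On bonding: the bond orders are of Wiberg's kind, in the IAO basis.

Start near the reactant end and look at how C4 stands between its old partner C6 and its new partner O5. The calculation finds that at 26% of the stretch of the path in which the bonds change the electronic energy at B3LYP-D3(BJ)/def2-SVP in the gas phase is 54.0 kcal/mol above the minimum at the reactant end of the path, with C4-O5 at 2.05 Å (bond order 0.11), C4-C6 at 1.88 Å (0.68).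

Next, the position of the saddle point. On this path the transition state comes at 48% of the stretch of the path in which the bonds change. In terms of bonding, judged by how far the bond changes have come, the transition state is central.

What about each of the two bonds at C4 taken singly? Computed along the path, C4-C6 reaches half of its change at 41% of the stretch of the path in which the bonds change, and C4-O5 reaches half of its change at 49% of that stretch. As for the number of phases, along the path the bonds change in one stage.

Now the cost. The top of the path corresponds to a barrier of 81.0 kcal/mol in electronic energy above the minimum at the reactant end of the path at B3LYP-D3(BJ)/def2-SVP in the gas phase. A single-point energy on the same geometries yields a barrier of 83.1 kcal/mol in electronic energy above the minimum at the reactant end of the path at ωB97M-V/def2-TZVP//B3LYP-D3(BJ)/def2-SVP in the gas phase.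

Finally, go to the product end and look at the same two distances again, from C4 to O5 and from C4 to C6, and at the energy there. In the optimised path at 99% of the stretch of the path in which the bonds change the electronic energy at B3LYP-D3(BJ)/def2-SVP in the gas phase is 47.6 kcal/mol above the minimum at the reactant end of the path, with C4-O5 at 1.41 Å (bond order 0.89), C4-C6 at 2.79 Å (0.00).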